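`C[Si](C)(C)O[C:1](C)(C)[C:9](=O)[N:5]=[N+:2]=[N-:6]>>C[Si](C)(C)O[C:1](C)(C)[N:5]=[C:9]=O.[N:2]#[N:6]`

`C[C:1](C)(C(=O)C(F)(F)F)[C:9](=O)[N:5]=[N+:2]=[N-:6]>>C[C:1](C)(C(=O)C(F)(F)F)[N:5]=[C:9]=O.[N:2]#[N:6]`

Taken from left to right as drawn, the one reaction is a Curtius rearrangement and so is the other.

One change separates the two structures: the group on C1. The trimethylsiloxy member has a trimethylsiloxy group there, bonded to C1 through its oxygen atom. The trifluoroacetyl member has a trifluoroacetyl group there, bonded to C1 through its ketone carbon. For both members the left-hand side is one molecule, an acyl azide: C1 is bonded to the carbonyl carbon C9, C9 to N5, and N5 to the chain N2 and N6, with a formal plus on N2 and a formal minus on N6. The right-hand side is two molecules, an isocyanate and molecular nitrogen, neither with a formal charge. The isocyanate holds N5 and C9, and molecular nitrogen holds N2 and N6. The new bond is C1-N5. C1-C9 and N5-N2 are gone. C9-N5 rises to a double bond, and N2-N6 rises to a triple bond. The changed group stands directly on C1, itself an atom whose bonds change, on both sides: on the left-hand side C1 links it to C9, on the right-hand side to N5.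

Only the medium changes; the reaction energies stay electronic and at B3LYP-D3(BJ)/def2-SVP; in the solvent model no structure is relaxed again: reactants and products stand as optimised in the gas phase; a reaction energy is, for both members, the difference between the separate, relaxed molecules of the two sides, left-hand side subtracted from right-hand side; reaction energies are ranked with their signs, the more negative being the lower, and not ranked at 1.0 kcal/mol or less apart.

In the gas phase the reaction energy of the trimethylsiloxy member is -48.6 kcal/mol and that of the trifluoroacetyl member -44.2 kcal/mol; the two differ by 4.4 kcal/mol, with the trimethylsiloxy member the lower.

The reaction energies in a conductor-like polarizable continuum model of toluene are -48.5 kcal/mol (the trimethylsiloxy member) and -44.2 kcal/mol (the trifluoroacetyl member); the trimethylsiloxy member's reaction energy is the lower of the two, by 4.3 kcal/mol.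

Subtracting the trimethylsiloxy member's reaction energy from the trifluoroacetyl member's gives the energy of a formal exchange: the trifluoroacetyl member's reaction forwards, the trimethylsiloxy member's backwards.

The step from the gas phase to the conductor-like model of toluene changes the reaction energy of the trimethylsiloxy member by +0.1 kcal/mol and that of the trifluoroacetyl member by 0.0 kcal/mol; that takes the difference from +4.4 kcal/mol to +4.3 kcal/mol: a change of 0.1 kcal/mol.

Within the class (297 counted pairs from 203 reactions), by size, reaction energies shift by 0.3 kcal/mol in the median and differences change by 0.2 kcal/mol; eight in ten differences change by no more than 0.5 kcal/mol; for the 148 pairs that can be ranked in the gas phase, the ranking in the conductor-like model of toluene is the same in 139, reversed in none and too close to call in 9; that count includes this pair.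

For one more pair from the class, take the difference in the conductor-like model of toluene to be its value in the gas phase: within 0.5 kcal/mol of that value eight times out of ten; the ranking is kept in 139 of 148 ranked pairs; the 0.2 kcal/mol of a difference compares with 0.3 kcal/mol for a reaction energy on its own: larger, though not double; whether the continuum model is right in itself, these counts do not say.

This pair's own difference changes by 0.1 kcal/mol between the two settings, within the rule's 0.5 kcal/mol; the ranking is the same both times: the trimethylsiloxy member lies lower in the gas phase and in the conductor-like model of toluene.

How often such an estimate holds was counted on some computed cases of the class; for further cases it may hold less often.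

With the geometries unchanged, a better level, ωB97M-V/def2-TZVP, gives gas-phase reaction energies of -58.6 kcal/mol for the trimethylsiloxy member and -53.8 kcal/mol for the trifluoroacetyl member.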